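Bonds to make in `[N-:6]=[N+:3]=[O:5].c1cncc([C:9]#[CH:8])c1>>c1cncc(-[c:9]2[n:6][n:3][o:5][cH:8]2)c1`: O5-C8 and N6-C9, and the drawing has none that breaks. As drawn, from left to right, this step is a 1,3-dipolar cycloaddition of nitrous oxide to an alkyne.

Nitrous oxide is drawn as a chain of three atoms: N3 in the middle with the formal positive charge, N6 at one end with the formal negative charge, O5 at the other end with no formal charge. The alkyne partner is a pyridine ring with an ethynyl group on the ring carbon meta to the ring nitrogen. C9 is the alkyne carbon attached to that ring carbon, and C8 is the terminal alkyne carbon, bearing the one hydrogen. O5 ends up on the hydrogen-bearing carbon, N6 on the pyridine-bearing carbon. O5-N3, double in nitrous oxide, drops to a single bond. C8-C9, triple in the alkyne, becomes a ring bond of the product. That product ring has five atoms, one oxygen, two nitrogens and two carbons, and the formal charges of N3 and N6 are gone from it.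

One level serves throughout, B3LYP-D3(BJ)/def2-SVP, and the energies are electronic; nothing was optimised in a solvent model: the gas-phase geometries are kept, and the energy in such a model is computed on them as they are; as its zero a barrier has the separated molecules. The barrier of this step is 24.1 kcal/mol in the gas phase, 26.2 kcal/mol in a conductor-like polarizable continuum model of acetonitrile: a change of +2.1 kcal/mol. In the class as counted, 119 steps, this change of medium moves the barrier by +1.8 kcal/mol in the median; +1.4 kcal/mol to +2.3 kcal/mol covers eight of ten steps; this step belongs to those counted and lies within that span. If a further step of this class is in question, the barrier in the conductor-like model of acetonitrile is estimated as the one in the gas phase plus 1.8 kcal/mol, in most cases within 0.5 kcal/mol (so far does the span reach from its median); what the margin covers is the shift's spread among the counted steps, not a model's error. With this step's own numbers the rule reads 24.1 kcal/mol plus 1.8 kcal/mol, or 25.9 kcal/mol, while the conductor-like model of acetonitrile gives 26.2 kcal/mol; the gap, 0.3 kcal/mol, lies inside the margin; the barrier in the gas phase, left as it is, lies 2.1 kcal/mol from the value computed in the conductor-like model of acetonitrile.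

How often such an estimate holds was counted on some computed cases of the class; for further cases it may hold less often.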